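Bonds to track in `CCC(=O)C(C)(C)[C:2]#[CH:8].C[S:1][OH:9]>>CCC(=O)C(C)(C)[C:2](=[CH2:8])[S@:1](C)=[O:9]`: C8-H9 and C2-S1 are new on the product side, and O9-H9 is gone. As drawn, from left to right, this step is a syn addition of a sulfenic acid to an alkyne over five centres, giving the vinyl sulfoxide.

Left side, two molecules. The alkyne `[CH:8]#[C:2]C(C)(C)C(=O)CC` is also an ethyl ketone: C8 is its terminal carbon and carries one hydrogen, while C2 is bonded to a carbon bearing two methyl groups, and that carbon is joined to the carbonyl carbon. The sulfenic acid `C[S:1][OH:9]` has a methyl group and O9 on S1, and O9 carries H9.

Right side, one molecule: `[CH2:8]=[C:2]([S@:1](C)=[O:9])C(C)(C)C(=O)CC`. H9 passes from O9 to C8. C8 is now a methylene end with two hydrogens. C2 has S1 as a new partner, next to C8 and the dimethyl-bearing carbon, and it carries no hydrogen. C8-C2 is a triple bond in the alkyne and a double bond in the product. S1 is bonded to the methyl carbon, C2 and O9, with the sulfur-oxygen bond drawn double and a defined configuration drawn at S1. O9 has no hydrogen on this side.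

Each reaction energy is taken between the separate, relaxed molecules of the two sides; one set of geometries, optimised at B3LYP-D3(BJ)/def2-SVP, serves both levels; the comparison is of electronic energies in the gas phase. For this step the calculation gives a reaction energy of -27.1 kcal/mol at M06-2X/def2-TZVP and of -29.8 kcal/mol at ωB97M-V/def2-TZVP: a shift of -2.7 kcal/mol. Among the 289 steps counted for this class, the median shift is -2.9 kcal/mol, with eight of ten between -3.4 kcal/mol and -2.6 kcal/mol; among those counted, this step lies inside that span. With a further step of this class in hand, the estimate of the reaction energy at ωB97M-V/def2-TZVP is the value at M06-2X/def2-TZVP less 2.9 kcal/mol, with a margin of 0.5 kcal/mol, as far as that span reaches from the median; the margin tells how well the one level can stand in for the other in this class, not how accurate either is. Worked on this step, -27.1 kcal/mol less 2.9 kcal/mol makes -30.0 kcal/mol, against -29.8 kcal/mol at ωB97M-V/def2-TZVP; the difference, 0.2 kcal/mol, is inside the margin.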